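Every bond stays in place across this step, every stereocentre keeps its sense, and the start and the end are drawn alike. We put the molecule on the board: `N(C(C)=O)C[C@H]1CN(C(O1)=O)c1cc(c(cc1)C1C[C@H:7]([O:2]N=1)[C:4]([N:6]1[CH2:3]COC[CH2:5]1)=[O:1])F`. What happens here is a rotation about the bond from carbon to nitrogen in a tertiary amide. At one end we have an oxazolidinone ring with an acetamidomethyl arm on its stereocentre. Its ring nitrogen is bonded to a fluorophenyl ring, and that ring carries an isoxazoline ring at the carbon beside the fluorine. Further along, C7 of the isoxazoline ring is bonded to the ring oxygen O2 and to the carbonyl carbon C4. C4 carries O1 and N6, and N6 belongs to a morpholine ring. The methylene carbons C3 and C5 flank N6, and each leads through a further methylene to the ring oxygen of the morpholine. The energies and coordinates were obtained with a neural network potential, OrbMol v2.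

Now we write down what the drawing leaves open. Which of C3 and C5 stands on the side of O1, and how do they pass it? Does C4-N6 stretch during the turn? Does N6 keep its neighbours in one plane? Does the isoxazoline ring stay still at C7, or does C7-C4 turn too? And what does the whole passage cost?

We take the morpholine end first. The side of O1 is held by C5 in the form it leaves and by C3 in the form it reaches. The torsion angle O1-C4-N6-C5 moves from about 0° through 73° at the saddle to about -170°. At the saddle point the dihedral angle O1-C4-N6-C3 comes to -55°; it is about 175° in the form it leaves and about -5° in the form it reaches. At the transition state C5 and C3 straddle the carbonyl plane and lean toward O1.

We move to the middle of the board. C4-N6 is 1.35 Å in the form it leaves, 1.43 Å at the transition state and 1.37 Å in the form it reaches. In the form it leaves the total of the bond angles around N6 is 360°, at the transition state about 340°, in the form it reaches 358°.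

Then we look across C4 to the ring on the other side. The group joined through C7-C4 turns as well. In the form it leaves the dihedral angle O2-C7-C4-O1 is about 180°, at the transition state 105°, in the form it reaches about -15°. C4-C7 stands at 1.52 Å at the transition state, against 1.54 Å in the form it leaves and 1.53 Å in the form it reaches.

That leaves the bill. The zero is the starting minimum, in gas-phase electronic energy, save where noted. The passage costs a 15.6 kcal/mol barrier in electronic energy and a free energy barrier of 15.4 kcal/mol at 298 K and one atmosphere (low modes treated after Grimme). The barrier comes from one starting conformer. The end minus the start is 0.9 kcal/mol in electronic energy, too little to call one the lower. OrbMol v2 aims to copy ωB97M-V in def2-TZVPD. In free energy at 298 K the end lies at 0.9 kcal/mol against the start. Just one of the two ways over the top was calculated.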